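On seeing the structures, the forecaster thought of a release of energy: it reasoned that opening the three-membered ring and making a carbonyl group would put the product deep below the reactant.

What do the structures themselves show? The reactant is `C#[C:9][O:5][C@:6]1(N)O[C@H:7]1C`. In it C6 and C7 share a three-membered ring with an oxygen atom. C6 also carries an amino group and O5, and O5 is bonded to the alkynyl carbon C9. C7 carries a methyl group and a hydrogen. The product is `C#[C:9][C@H:7](C)O[C:6](N)=[O:5]`, a single open-chain molecule.

Which bonds change between the two drawings? C7-C6 breaks, C9-O5 breaks, and C7-C9 forms. C6-O5 rises to a double bond. The four reacting atoms C6, O5, C9 and C7 make up a ring of four atoms at the transition state.

What look did the forecaster give the transition state? The forecaster reasoned that so large a release of energy should put the transition state close to the reactant. It expected an early transition state, with C9-O5 stretched but not broken and with C7-C9 still long.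

How high did the forecaster think the barrier would be? The forecaster argued that the amino and alkoxy groups on C6 would support positive character there as the ring bond loosened. It thought that C9 could bridge O5 and C7 through its in-plane pi system, which should ease the four-centre arrangement. The forecaster judged that such a shift would all the same be geometrically awkward and orbitally constrained, so that the barrier should be moderated and not removed.

What geometry does the calculation give? The saddle point has C7-C6 at 1.98 Å and C9-O5 at 1.37 Å and C7-C9 at 2.19 Å at the transition state.

How far has each bond changed there? A word on the quantities: charges are IAO charges and bond orders are Wiberg bond orders in the IAO basis, at B3LYP-D3(BJ)/def2-SVP on the data set's geometries. The calculation gives a C7-C6 bond order of 0.27 at the transition state and a C7-C9 bond order of 0.30. For the bond between oxygen and the alkynyl carbon it gives a C9-O5 bond order of 0.96, and next to it a C6-O5 bond order of 1.05. In shares of the change: C7-C6 has made 72% of its change in bond order, and C7-C9 has made 29% of its change in bond order. For the remaining breaking bond, C9-O5 has made 15% of its change in bond order. On the ring bond and the new bond: at the transition state, C7-C9 is less advanced than C7-C6. Over all of them, the three forming and breaking bonds have made 39% of their change in bond order on average at the transition state.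

Where does the charge sit? The calculation finds C6 with a charge of 0.57 e and C7 with a charge of -0.15 e.

What are the energies? For all of them, the level is B3LYP-D3/TZVP in the gas phase and the energies are given in electronic energy, unless something else is named; a barrier is counted from the reactant as the data set optimised it on its own. The energies are the RGD1 data set's own, at B3LYP-D3/TZVP; the set assigned the saddle point to this reaction with a trained classifier and reports no path followed from it at a DFT level; bond orders and charges are ours, at B3LYP-D3(BJ)/def2-SVP on the data set's geometries. The data set lists this step in the opposite direction: the side told here as the reactant is the one that it lists as the product, and the barrier told here is counted from the data set's own energies of the saddle point and of that side. The calculation gives a 58.6 kcal/mol barrier in electronic energy at B3LYP-D3/TZVP in the gas phase (above the reactant as the data set optimised it on its own). Between the two sides it gives a -56.7 kcal/mol reaction energy in electronic energy at B3LYP-D3/TZVP in the gas phase (between the molecules of the two sides, each as the data set optimised it on its own). For the way back it gives a 115.3 kcal/mol reverse barrier in electronic energy at B3LYP-D3/TZVP in the gas phase (above the product as the data set optimised it on its own).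

What became of the forecast, item by item? On the character of the saddle point: the blind forecast that the transition state would be early holds: this is an early transition state. On the new carbon-carbon bond: the blind forecast of 2.25 Å for C7-C9 at the transition state is 0.06 Å longer than the calculated value and counts as a hit. On the bond from oxygen to the alkynyl carbon: the forecast of 1.85 Å for C9-O5 is 0.48 Å longer than the calculated value. On the height of the climb: the blind forecast of 38.0 kcal/mol for the barrier in electronic energy at B3LYP-D3/TZVP in the gas phase (above the reactant as the data set optimised it on its own) lies 20.6 kcal/mol under the calculated value.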